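I start with the drawing: `CO[c:7]1o[cH:2][cH:6][cH:9]1.Clc1ccc(C[CH:5]=[O:8])cc1>>CO[C@:7]12O[C@H:2]([CH:6]=[CH:9]1)[O:8][C@@H:5]2Cc1ccc(Cl)cc1`. The five-membered furan ring holds one oxygen, and C7 and C2 both sit next to it. C7 carries the methoxy group. C2 carries a hydrogen. C9 is the neighbour of C7, and C6 is the neighbour of C2. The other molecule has a carbon-oxygen double bond, C5-O8. C5 carries a hydrogen and a methylene group, and that methylene bears a chlorophenyl ring.

Now I compare the two sides. C7 is bonded to C5 in the product, and C2 is bonded to O8, so two bonds form: C7-C5 and C2-O8. C5-O8 drops to a single bond. C7-C9 drops to a single bond, and so does C6-C2. C9-C6 rises to a double bond. As drawn, from left to right, this step is a hetero-Diels-Alder reaction of a diene with a heterodienophile.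

At the saddle point the reacting atoms form a ring of six atoms, and its shape is endo. The saddle point and the minima on both sides were optimised at B3LYP-D3(BJ)/def2-SVP in the gas phase. Every other level I use is a single point on those geometries. How high is the barrier at the geometry's own level? How far does the number differ at each other level? What is the reaction energy at each of them?

I fix the convention: unless something else is named, barriers are counted from the separated molecules and given in electronic energy, in the gas phase, at B3LYP-D3(BJ)/def2-SVP.

I take the shifts now, each name of a level with its basis sets in a row. I begin with the level that keeps the basis set of the geometries, and from B3LYP-D3(BJ)/def2-SVP to PBE0-D3(BJ)/def2-SVP//B3LYP-D3(BJ)/def2-SVP the barrier, counted from the separated molecules, falls by 3.0 kcal/mol; both barriers are in electronic energy in the gas phase. That name has a second basis set, and from B3LYP-D3(BJ)/def2-SVP to PBE0-D3(BJ)/def2-TZVP//B3LYP-D3(BJ)/def2-SVP the barrier, counted from the separated molecules, moves by 0.4 kcal/mol: the two values count as about the same; both barriers are in electronic energy in the gas phase. A new name comes next, with one basis set, and from B3LYP-D3(BJ)/def2-SVP to M06-2X/6-311+G(d,p)//B3LYP-D3(BJ)/def2-SVP the barrier, counted from the separated molecules, rises by 2.0 kcal/mol; both barriers are in electronic energy in the gas phase. The final name comes with two basis sets. I take the one from the level just before, and from B3LYP-D3(BJ)/def2-SVP to ωB97X-D/6-311+G(d,p)//B3LYP-D3(BJ)/def2-SVP the barrier, counted from the separated molecules, rises by 3.2 kcal/mol; both barriers are in electronic energy in the gas phase. Its other basis set remains, and from B3LYP-D3(BJ)/def2-SVP to ωB97X-D/def2-TZVP//B3LYP-D3(BJ)/def2-SVP the barrier, counted from the separated molecules, rises by 5.5 kcal/mol; both barriers are in electronic energy in the gas phase.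

Now the barriers themselves, in that order of levels. In the calculation, the geometry's own level has a barrier of 20.8 kcal/mol in electronic energy above the separated molecules at B3LYP-D3(BJ)/def2-SVP in the gas phase. The first single point yields a barrier of 17.8 kcal/mol in electronic energy above the separated molecules at PBE0-D3(BJ)/def2-SVP//B3LYP-D3(BJ)/def2-SVP in the gas phase. The second has a barrier of 21.2 kcal/mol in electronic energy above the separated molecules at PBE0-D3(BJ)/def2-TZVP//B3LYP-D3(BJ)/def2-SVP in the gas phase. With the third I read a barrier of 22.8 kcal/mol in electronic energy above the separated molecules at M06-2X/6-311+G(d,p)//B3LYP-D3(BJ)/def2-SVP in the gas phase. The fourth comes out as a barrier of 24.0 kcal/mol in electronic energy above the separated molecules at ωB97X-D/6-311+G(d,p)//B3LYP-D3(BJ)/def2-SVP in the gas phase. The fifth stands at a barrier of 26.3 kcal/mol in electronic energy above the separated molecules at ωB97X-D/def2-TZVP//B3LYP-D3(BJ)/def2-SVP in the gas phase.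

What about the two ends of the path? I keep the order. The geometry's own level returns a 1.0 kcal/mol reaction energy in electronic energy between the separate, relaxed molecules of the two sides at B3LYP-D3(BJ)/def2-SVP in the gas phase. The first single point stands at a -6.2 kcal/mol reaction energy in electronic energy between the separate, relaxed molecules of the two sides at PBE0-D3(BJ)/def2-SVP//B3LYP-D3(BJ)/def2-SVP in the gas phase. Next comes a -2.0 kcal/mol reaction energy in electronic energy between the separate, relaxed molecules of the two sides at PBE0-D3(BJ)/def2-TZVP//B3LYP-D3(BJ)/def2-SVP in the gas phase. Then comes a -2.0 kcal/mol reaction energy in electronic energy between the separate, relaxed molecules of the two sides at M06-2X/6-311+G(d,p)//B3LYP-D3(BJ)/def2-SVP in the gas phase. The fourth single point yields a -0.2 kcal/mol reaction energy in electronic energy between the separate, relaxed molecules of the two sides at ωB97X-D/6-311+G(d,p)//B3LYP-D3(BJ)/def2-SVP in the gas phase. The calculation closes with a 2.2 kcal/mol reaction energy in electronic energy between the separate, relaxed molecules of the two sides at ωB97X-D/def2-TZVP//B3LYP-D3(BJ)/def2-SVP in the gas phase. Outside that comparison, ωB97M-V/def2-TZVP, which benchmarks usually find more accurate, gives this step a barrier of 23.5 kcal/mol and a reaction energy of -2.3 kcal/mol on the same geometries. Whether the step is uphill or downhill therefore depends on the level.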